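In `O=[CH:8][NH:5][CH:9]=O>>O=[CH2:8].O=[C:9]=[NH:5]`, C8-H9 forms. C9-H9 breaks, and N5-C8 breaks. C9-N5 rises to a double bond. Steps of two public data sets, computed anew, with the same pattern of forming, breaking and order-changing bonds between the same elements make up its class.

What is the reactant? `O=[CH:8][NH:5][CH:9]=O` is diformylamine: one nitrogen, N5, carries two formyl groups and a hydrogen of its own. C8 is the carbon of one formyl group and bears a doubly bonded oxygen and one hydrogen. C9 is the carbon of the other and bears a doubly bonded oxygen and H9. The molecule holds no further atoms.

Which formyl group does what? As drawn, the two groups are alike, and the labels tell them apart. C9 is the carbon that gives up its hydrogen, and C8 is the carbon that takes that hydrogen on. N5 stands between them and parts from C8 while it stays bonded to C9.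

Which atoms take part in the change? H9, C8, N5 and C9 are the reacting atoms, and at the saddle point they form a ring of four atoms. The two oxygens and the hydrogens on C8 and N5 stand outside that ring, and each stays on the atom that bears it in the reactant.

What comes out? One molecule gives two. The first is formaldehyde, `[CH2:8]=O`, where C8 now bears two hydrogens, the former H9 among them. The second is isocyanic acid, `[NH:5]=[C:9]=O`, where C9 bears two double bonds, one to N5 and one to its oxygen, and N5 bears its hydrogen.

Both barriers are electronic energies in the gas phase, counted from the minimum at the reactant end of the path, on geometries from B3LYP-D3(BJ)/def2-SVP.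

This step's barrier is 76.3 kcal/mol at M06-2X/def2-TZVP and 75.1 kcal/mol at ωB97M-V/def2-TZVP: it moves by -1.2 kcal/mol. The 86 steps of its class computed alike show -1.1 kcal/mol in the median for that change, eight of ten between -2.0 kcal/mol and -0.3 kcal/mol: this step lies inside that span. Add the class's median to a barrier at M06-2X/def2-TZVP: in eight of ten or more of these steps the sum lay within 0.9 kcal/mol of the barrier at ωB97M-V/def2-TZVP; on a next step of the class allow for as much. On this step itself 76.3 kcal/mol with the median added gives 75.2 kcal/mol, 0.1 kcal/mol from the 75.1 kcal/mol at ωB97M-V/def2-TZVP: within that allowance; without the median added the miss is 1.2 kcal/mol; this step is itself among the 86 steps counted.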